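`O=[C:8]=[C:9](Cl)Cl.CC(C)(C)[C:3]#[CH:6]`

Two chlorine atoms sit on C9 of the ketene and an oxygen atom sits on C8, while on the alkyne a tert-butyl group sits on C3 and a hydrogen atom on C6. The whole step is drawn as `O=[C:8]=[C:9](Cl)Cl.CC(C)(C)[C:3]#[CH:6]>>CC(C)(C)[C:3]1=[CH:6][C:9](Cl)(Cl)[C:8]1=O`. As drawn, from left to right, this step is a [2+2] cycloaddition of a ketene with an alkyne to a cyclobutenone. In the ketene, C8 is doubly bonded to both the oxygen atom and C9, so the chain of these three atoms is a cumulated one. The alkyne is terminal, with a triple bond between C3 and C6. Two bonds form between the two molecules: C9-C6 joins the dichlorinated carbon of the ketene to the alkyne carbon that bears hydrogen, and C8-C3 joins the carbonyl carbon to the alkyne carbon that bears the tert-butyl group. C9-C8 drops to a single bond, and C3-C6 goes from a triple bond to a double bond. What is new in the product is a four-membered carbon ring. In it, C8 is a ring carbonyl carbon, C9 is a saturated ring carbon with two chlorine atoms, and C3 and C6 are the ends of the ring double bond. In this class two molecules meet at the saddle point; level, geometries and harmonic frequencies: B3LYP-D3(BJ)/def2-SVP; ideal gases, 298.15 K, 1 atm each; barriers count from the separated molecules. From electronic to Gibbs free energy a barrier adds three changes: zero-point energy, thermal enthalpy, and entropy times minus the temperature. +12.7 kcal/mol: that is the correction of this step, whose barrier is 9.6 kcal/mol in electronic energy and 22.3 kcal/mol in free energy. At the saddle point the two partners travel and tumble as one body; the free motion that is lost shows in the entropy term, +12.8 kcal/mol by itself. Among 73 steps of this class the correction runs from +10.2 kcal/mol to +13.5 kcal/mol in four cases of five, with +12.0 kcal/mol as its median; the step told here lies inside that range. A margin of 1.8 kcal/mol around the electronic barrier plus 12.0 kcal/mol took in at least four in five of these steps: keep it for a further step. Applied here the rule yields 21.6 kcal/mol, the calculation 22.3 kcal/mol; that leaves 0.7 kcal/mol, which is inside the margin.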